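Formyl member: `CO[C:9]1=[C:1](C=O)[C@H:2]2CC[C@@H:3]1[C:5]2=[O:8]>>CO[C:9]1=[CH:3]CC[CH:2]=[C:1]1C=O.[C-:5]#[O+:8]`

4-pyridyl member: `CO[C:9]1=[C:1](c2ccncc2)[C@H:2]2CC[C@@H:3]1[C:5]2=[O:8]>>CO[C:9]1=[CH:3]CC[CH:2]=[C:1]1c1ccncc1.[C-:5]#[O+:8]`

Read from left to right, both reactions drawn here are of one class: each is a cheletropic loss of carbon monoxide from a cyclic ketone to a diene.

Same in both the formyl member and the 4-pyridyl member: a bridged bicyclic ketone, made of a six-membered carbon ring with a carbonyl carbon spanning it as a one-carbon bridge. C5 is that carbonyl carbon, double-bonded to O8 and tied to the two bridgeheads, C2 and C3. On one side, the ring runs from C2 through C1 and C9 to C3, and C1-C9 is its double bond. On the other side, a two-carbon methylene link joins the bridgeheads and is untouched by the reaction. C9 carries a methoxy group in both members.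

Two bonds break, C2-C5 and C3-C5, and no bond forms between atoms that were unconnected. C1-C9 drops to a single bond, while C2-C1 and C9-C3 each rise to a double bond. C5-O8 becomes the triple bond of carbon monoxide.

The one change is the group on C1: a formyl group in the formyl member, and in the 4-pyridyl member a pyridine ring joined through the carbon opposite its nitrogen. C1 keeps both of its ring neighbours, its two ring bonds change order, and it is directly bonded to the bridgehead C2, which loses its bond to C5.

The products in each case are carbon monoxide and a six-membered ring diene, with the methoxy group and the varied group on adjacent ring carbons.

Either member's barrier starts from the reactant at its lowest located minimum; one set of geometries, from B3LYP-D3(BJ)/def2-SVP, serves both kinds of energy, and the harmonic frequencies come from there too; gaps of 1.0 kcal/mol or less are left uncalled; all barriers here come from one level, B3LYP-D3(BJ)/def2-SVP, in the gas phase; the free energies are for 298.15 K, each molecule taken as an ideal gas at 1 atm.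

In electronic energy, the formyl member has a barrier of 35.2 kcal/mol and the 4-pyridyl member one of 37.1 kcal/mol: the formyl member has the lower one, by 1.9 kcal/mol.

The formyl member comes to a barrier of 31.4 kcal/mol in free energy, the 4-pyridyl member to one of 34.0 kcal/mol: the two lie 2.6 kcal/mol apart, and the formyl member has the lower barrier.

The barriers move by -3.8 kcal/mol for the formyl member and by -3.1 kcal/mol for the 4-pyridyl member between electronic energy and free energy; the gap, the 4-pyridyl member's barrier less the formyl member's, goes from +1.9 kcal/mol to +2.6 kcal/mol: a move of 0.7 kcal/mol.

Among 320 counted pairs that 264 reactions of the class form, barriers move by 3.0 kcal/mol in the median, gaps by 0.3 kcal/mol, each taken without its sign; in eight of ten pairs the gap moves by 0.8 kcal/mol at most; 131 of the pairs have a gap that is called in electronic energy: in free energy the order is kept in 111 of these, turned round in none and too close to call in 20; this pair is among those counted.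

With a further pair of the class in view, the gap in electronic energy carries over to free energy as it is, within 0.8 kcal/mol in eight cases of ten; a single barrier is another matter: its median move, 3.0 kcal/mol, is at least twice the gap's, 0.3 kcal/mol; how true the harmonic treatment is lies outside these numbers.

With 0.7 kcal/mol, the move of this pair's gap lies within the 0.8 kcal/mol that eight of ten keep; the formyl member has the lower barrier in electronic energy and in free energy alike: the order holds.

How often such an estimate holds was counted on some computed cases of the class; for further cases it may hold less often.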